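Question: for the fragmentation `C[C:1](/C=[C:5](/C)[C:7](=O)[NH2:4])=[O:3]>>C[C:1]1([OH:3])C=[C:5]1C.O=[C:7]=[NH:4]`, how high is the barrier, and what does the transition state look like?

On seeing the structures, the forecaster thought of a fragmentation that joins a ring closure to a hydrogen shift. The drawn structures say which bonds change. In `C[C:1](/C=[C:5](/C)[C:7](=O)[NH2:4])=[O:3]` the amide nitrogen N4 carries H4, the amide carbon C7 sits on the alkene carbon C5, and the ketone carbon C1 stands one carbon away from C5. H4 moves from nitrogen to the ketone oxygen: N4-H4 breaks and O3-H4 forms. C7-C5 breaks, which releases `[NH:4]=[C:7]=O`. C1-C5 forms, which closes the three-membered carbocycle of `C[C:5]1=C[C:1]1(C)[OH:3]` with a hydroxyl group on C1. The reacting atoms H4, N4, C7, C5, C1 and O3 make a ring of six at the transition state.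

The forecaster reasoned that everything on the product side would cost energy. It reasoned that the conjugation of the enone with the amide would be destroyed. It argued that a carbonyl pi bond would be traded for a carbon-carbon sigma bond inside a very small ring. It judged that the cumulated product fragment would pay back too little for the loss of the bond between the amide carbon and the alkene. The methyl groups on the two ring-closing carbons were expected to help only slightly. The forecaster concluded that the barrier should stand above what pericyclic reactions usually need. For a step this costly the forecaster expected a transition state that looks like the products. The new ring bond should then already be rather short, and the bond to the departing amide carbon should be clearly stretched.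

Now the geometry from the calculation. As to the course, the path runs in one stage. The breaking bonds start from C7-C5 measuring 1.51 Å at the reactant end of the path and N4-H4 measuring 1.01 Å. The saddle point shows 1.90 Å for C1-C5 and 1.05 Å for O3-H4 and 2.23 Å for C7-C5 and 1.52 Å for N4-H4 at the transition state. The forming bonds end at C1-C5 measuring 1.50 Å at the product end of the path and O3-H4 measuring 0.97 Å.

How far has each bond changed at the saddle point? For this question, the charges are IAO charges and the bond orders are of Wiberg's kind, in the IAO basis, at B3LYP-D3(BJ)/def2-SVP. For the ring closure, C1-C5 has covered 48% of the way to its product bond order at the transition state. For the departing carbon, C7-C5 has covered 68% of the way to its product bond order. The hydrogen shift can be read from both of its ends: O3-H4 has covered 73% of the way to its product bond order, and N4-H4 has covered 75% of the way to its product bond order. Between these two, at the transition state, N4-H4 and O3-H4 are about equally far along. Set against the ring closure, at the transition state, O3-H4 is further along than C1-C5. Over the whole set, on average the four forming and breaking bonds stand at 66% of their change in bond order at the transition state, and the calculation gives a synchronicity of 0.91 at the transition state. The two bonds that only change order show an N4-C7 bond order of 1.66 at the transition state and a C1-O3 bond order of 1.23.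

The energies remain. On the convention: what follows is electronic energy at M06-2X/def2-TZVP on geometries from B3LYP-D3(BJ)/def2-SVP in the gas phase wherever nothing else is named, with each barrier counted from the minimum at the reactant end of the path. The calculation gives a reaction energy of 48.5 kcal/mol in electronic energy between the minima at the two ends of the path at M06-2X/def2-TZVP//B3LYP-D3(BJ)/def2-SVP in the gas phase. For the climb it gives a barrier of 85.6 kcal/mol in electronic energy above the minimum at the reactant end of the path at M06-2X/def2-TZVP//B3LYP-D3(BJ)/def2-SVP in the gas phase.

The verdicts, item by item. On the barrier: the blind forecast of 68.0 kcal/mol for the barrier in electronic energy above the minimum at the reactant end of the path at M06-2X/def2-TZVP//B3LYP-D3(BJ)/def2-SVP in the gas phase came out 17.6 kcal/mol too low. On the position of the saddle point: the blind forecast that the transition state would be late holds: the saddle point is late. On the ring-closing bond: the blind forecast of 1.85 Å for C1-C5 at the transition state came out 0.05 Å too short, which counts as a hit. On the bond to the amide carbon: the forecast of 2.10 Å for C7-C5 came out 0.13 Å too short, which counts as a hit.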